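`[RhH2+:3]<-1<-2(<-[OH]C)(<-[P:5](C(C)C)(C(C)C)CC[P:2]2(C(C)C)C(C)C)<-[CH2:1]=[CH:6]1Cc1c(nn(-c2[nH]c3ccccc3n2)c1O)C`

Next to Rh3 we read P2 and P5, an alcohol oxygen, H3 with a second hydrogen, and the alkene carbons C1 and C6. Here is the step we have on the board: `[RhH2+:3]<-1<-2(<-[OH]C)(<-[P:5](C(C)C)(C(C)C)CC[P:2]2(C(C)C)C(C)C)<-[CH2:1]=[CH:6]1Cc1c(nn(-c2[nH]c3ccccc3n2)c1O)C>>[RhH+:3]<-1(<-[OH]C)([C@H:6]([CH3:1])Cc2c(n(-c3nc4ccccc4[nH]3)nc2C)O)<-[P:5](CC[P:2]1(C(C)C)C(C)C)(C(C)C)C(C)C`. The neural network potential OrbMol v2 yielded the energies and coordinates. At the start Rh3 bears bis(diisopropylphosphino)ethane and methanol. The change drawn is an insertion of an alkene into one rhodium-hydrogen bond of a cationic dihydride. Away from the metal, C6 carries a methylene link to a pyrazole ring, and that ring bears a hydroxyl, a methyl and a benzimidazole. We watch H3 travel from Rh3 to C1, while C6 stays on the metal as the alkyl carbon and C1 ends up as a methyl group. C1-H3 forms, and Rh3-H3 and Rh3-C1 pass into an agostic contact.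

The drawing leaves us some questions. Does the alkene have to turn before H3 can go? The alkene starts lined up with the bond from Rh3 to H3, so no turn is in the barrier. What charge does the whole complex carry, and does a partner ion enter the model? The whole bears one positive charge overall, and no counterion was included. Do other arrangements around Rh3 enter the picture? Forms with the ligands rearranged were not computed.

Now we read the shape, starting with the atoms on the metal. At the top Rh3-H3 stands at 1.62 Å; it is 1.58 Å at the outset and 1.86 Å at the finish. At the top Rh3-C1 measures 2.23 Å; it is 2.27 Å at the outset and 2.32 Å at the finish. The angle C6-Rh3-H3 moves from about 105° at the outset to about 85° at the top and to 70° at the finish. Next we turn to the carbon pair. At the top C6-C1 reads 1.42 Å; it is 1.37 Å at the outset and 1.50 Å at the finish. Rh3-C6 runs from 2.14 Å at the top to 2.06 Å at the finish. Then the phosphorus atoms. Rh3-P2 runs from 2.41 Å at the outset to 2.35 Å at the top and to 2.25 Å at the finish. Rh3-P5 reads 2.34 Å at the top, against 2.29 Å at the outset and 2.38 Å at the finish. We come to the new bond. At the finish C1-H3 measures 1.19 Å. The saddle-point length of C1-H3 is left out, as the method fixes it less well. Does the final drawing give us everything that Rh3 holds? The drawing omits it, but at the end H3 and C1 are still held by Rh3, an agostic contact.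

That leaves the energies. OrbMol v2 approximates ωB97M-V/def2-TZVPD, and a small network trained at this level on similar steps corrected its electronic energies. The electronic energies contain no zero-point energy, while a hydrogen moves in this step. The measure is gas-phase electronic energy, from the first minimum. The path crosses an activation barrier of 5.3 kcal/mol. The path began from a single initial conformer. The end lies at 0.6 kcal/mol against the start, which counts as level. The remaining steps of the cycle were left out.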